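Let us start with what hangs on the atoms that react. We have a nitrogen carrying a benzene ring, with a methyl ester group at the opposite position of that ring, and the same nitrogen stands at the head of a chain of four carbons that ends in a methyl group. Here it is on the board: `COC(=O)c1ccc(/[N:9]=[CH:5]/[CH:8]=[CH:2]\[CH3:7])cc1>>COC(=O)c1ccc([NH:9]/[CH:5]=[CH:8]\[CH:2]=[CH2:7])cc1`.

N9 bears the ring and is double-bonded to C5. C5 carries one hydrogen and is joined to C8, C8 is double-bonded to C2, and C2 carries the methyl carbon C7. H7 is one of the three hydrogens on C7. Reading across the arrow, H7-C7 breaks and H7-N9 forms. C7-C2 rises to a double bond, C2-C8 drops to a single bond, C8-C5 rises to a double bond, and C5-N9 drops to a single bond.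

The step drawn here, read from left to right, is a [1,5] sigmatropic shift of hydrogen from a methyl group, cis to the imine carbon and facing the lone pair of nitrogen, to the nitrogen of a 1-azadiene, giving a dienamine.

How high is the saddle point for H7 on its way from C7 to N9? And how far does that number differ from level to level? The saddle point and the minima on both sides are optimised at B3LYP-D3(BJ)/def2-SVP, and each other level is a single point on those geometries. The level is B3LYP-D3(BJ)/def2-SVP in the gas phase, the energies are given in electronic energy and a barrier is counted from the reactant at its lowest located minimum, unless something else is named.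

We write the shifts up ahead of the barriers, one functional after another, and the basis sets in turn within a functional. To begin, set against B3LYP-D3(BJ)/def2-SVP, B3LYP-D3(BJ)/6-31G(d)//B3LYP-D3(BJ)/def2-SVP raises the barrier, counted from the reactant at its lowest located minimum, by 4.3 kcal/mol; both barriers are in electronic energy in the gas phase. Next, set against B3LYP-D3(BJ)/def2-SVP, M06-2X/def2-TZVP//B3LYP-D3(BJ)/def2-SVP raises the barrier, counted from the reactant at its lowest located minimum, by 4.0 kcal/mol; both barriers are in electronic energy in the gas phase. Then, set against B3LYP-D3(BJ)/def2-SVP, PBE0-D3(BJ)/def2-SVP//B3LYP-D3(BJ)/def2-SVP lowers the barrier, counted from the reactant at its lowest located minimum, by 1.9 kcal/mol; both barriers are in electronic energy in the gas phase. Now, set against B3LYP-D3(BJ)/def2-SVP, ωB97X-D/6-311+G(d,p)//B3LYP-D3(BJ)/def2-SVP raises the barrier, counted from the reactant at its lowest located minimum, by 3.8 kcal/mol; both barriers are in electronic energy in the gas phase. And at the end of the row, set against B3LYP-D3(BJ)/def2-SVP, ωB97X-D/def2-TZVP//B3LYP-D3(BJ)/def2-SVP raises the barrier, counted from the reactant at its lowest located minimum, by 4.1 kcal/mol; both barriers are in electronic energy in the gas phase.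

Now the barriers themselves, in that same order of levels, with the geometry's own level at the head. On the geometries optimised at B3LYP-D3(BJ)/def2-SVP, the saddle point's and those of the minima on both sides, the barrier in electronic energy above the reactant at its lowest located minimum in the gas phase comes to 25.8 kcal/mol at B3LYP-D3(BJ)/def2-SVP, 30.1 kcal/mol at B3LYP-D3(BJ)/6-31G(d), 29.8 kcal/mol at M06-2X/def2-TZVP, 23.9 kcal/mol at PBE0-D3(BJ)/def2-SVP, 29.6 kcal/mol at ωB97X-D/6-311+G(d,p) and 29.9 kcal/mol at ωB97X-D/def2-TZVP.

What separates the two ends of the step, and what sign does that energy carry at each level? We start from a -0.7 kcal/mol reaction energy at B3LYP-D3(BJ)/def2-SVP in the gas phase, in electronic energy, between the reactant and the product, each at its lowest located minimum. Then come a 4.7 kcal/mol reaction energy at B3LYP-D3(BJ)/6-31G(d)//B3LYP-D3(BJ)/def2-SVP in the gas phase, in electronic energy, between the reactant and the product, each at its lowest located minimum and a 0.3 kcal/mol reaction energy at M06-2X/def2-TZVP//B3LYP-D3(BJ)/def2-SVP in the gas phase, in electronic energy, between the reactant and the product, each at its lowest located minimum. The row closes with a -1.3 kcal/mol reaction energy at PBE0-D3(BJ)/def2-SVP//B3LYP-D3(BJ)/def2-SVP in the gas phase, in electronic energy, between the reactant and the product, each at its lowest located minimum, a 1.4 kcal/mol reaction energy at ωB97X-D/6-311+G(d,p)//B3LYP-D3(BJ)/def2-SVP in the gas phase, in electronic energy, between the reactant and the product, each at its lowest located minimum and a 1.0 kcal/mol reaction energy at ωB97X-D/def2-TZVP//B3LYP-D3(BJ)/def2-SVP in the gas phase, in electronic energy, between the reactant and the product, each at its lowest located minimum.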